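`COCc1cc[n:8][c:9]([N:2]=[N+:3]=[N-:7])c1`

The bond to be made is N8-N7, which forms between the terminal nitrogen of an azide group and the ring nitrogen of a pyridine; in the drawn structures no bond breaks. C9-N2, the single bond that ties the azide group to the ring, gains double-bond character in the same step. N3-N7 is a double bond of the azide group in the reactant and a bond of the new ring in the product. The whole change is written `COCc1cc[n:8][c:9]([N:2]=[N+:3]=[N-:7])c1>>COCc1cc[n:8]2[c:9](c1)[n:2][n:3][n:7]2`.

The reactant, `COCc1cc[n:8][c:9]([N:2]=[N+:3]=[N-:7])c1`, is a pyridine with two substituents. The azide group stands on C9, the ring carbon directly bonded to N8, and its three nitrogens run as a chain from N2 through N3 to N7. N3 carries the formal positive charge and N7 the formal negative charge, while N8 carries neither a charge nor a substituent. The second substituent is a methoxymethyl group: a methylene carbon on the ring, then an ether oxygen, then a methyl group. One ring carbon, bearing hydrogen, separates its point of attachment from C9.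

The product, `COCc1cc[n:8]2[c:9](c1)[n:2][n:3][n:7]2`, has two fused rings and no formal charges. One is the original six-membered ring; the other is a new five-membered ring of four nitrogens and one carbon. The two rings share the atoms N8 and C9, and N2, N3 and N7 complete the new ring, in that order from C9 round to N8. The methoxymethyl group stays on its ring carbon in the six-membered ring, and none of its atoms carries a label.

For this reaction's class there is a card, counted over 57 reactions that we computed ourselves; as drawn, each is an azide-tetrazole ring closure, and each has a path that joins its two ends; all of them start from a 2-azidopyridine with a group at position 4. A barrier counts from the minimum at the reactant end of the path; all energies are electronic, at ωB97M-V/def2-TZVP//B3LYP-D3(BJ)/def2-SVP in the gas phase. The card's median barrier is 20.1 kcal/mol, and eight of ten of its barriers lie between 19.7 kcal/mol and 20.4 kcal/mol. Tried on its own members, each left out in turn, the median of the others misses the calculated barrier by 0.2 kcal/mol on the mean; 100% of these estimates lie within two kcal/mol. This reaction's own estimate, made without it, is 20.1 kcal/mol. Calculated, the barrier is 19.9 kcal/mol. This barrier lies inside the span in which eight of ten of the card's barriers lie. The estimate came out 0.2 kcal/mol too high, a miss about as large as the card's mean error of 0.2 kcal/mol. At the saddle point, for N8-N7 the card's middle eight tenths run from 1.97 Å to 1.99 Å, the card's estimate is 1.98 Å, the calculated length 1.99 Å. Judged by how far the bond changes have come, the transition state is early.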